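The ring of atoms in which the bonds change is the place to start, and the step is drawn as `C1CC1[N+:7](=[CH2:6])[O-:3].NC(=O)[CH:9]=[CH2:2]>>NC(=O)[C@H:9]1[CH2:6][N:7](C2CC2)[O:3][CH2:2]1`. The step drawn here, read from left to right, is a 1,3-dipolar cycloaddition of a nitrone to an alkene. At the saddle point five atoms make up that ring: C6, N7 and O3 from the nitrone, C9 and C2 from the alkene. The transition state is endo, with the amide carbonyl group s-cis to the C9-C2 double bond.

The nitrone `[CH2:6]=[N+:7]([O-:3])C1CC1` offers its three atoms in a row. C6 is a plain methylene end, with two hydrogens and no substituent, and it is double-bonded to N7. N7 is the middle atom of the row. It carries the formal plus charge and the cyclopropyl group, a three-membered carbon ring joined to N7 through one of its corners. O3 is bonded to N7, carries the formal minus charge and has no other substituent. The one group on the reacting atoms of this molecule therefore stands on N7, next to both C6 and O3.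

The alkene `[CH2:2]=[CH:9]C(N)=O` offers the other two atoms. C2 is again a methylene end with two hydrogens. C9 carries one hydrogen and the amide group, whose carbonyl carbon is bonded directly to C9 and whose nitrogen has two hydrogens. The amide group takes no part in the bond changes as drawn.

Now the changes, all in the same step. C6-C9 forms, joining the methylene end of the nitrone to the carbon that bears the amide group. O3-C2 forms, joining the oxygen to the methylene end of the alkene. C6-N7 drops to a single bond, and C9-C2 drops to a single bond. N7-O3 is drawn as a single bond on both sides of the arrow. No atom is lost, and every atom of both molecules ends up in one.

The product `NC(=O)[C@H:9]1[CH2:6][N:7](C2CC2)[O:3][CH2:2]1` has a five-membered ring and carries no formal charges. Walking round it gives O3, N7, C6, C9, C2 and back to O3. N7 keeps the cyclopropyl group, and C9 keeps its hydrogen and the amide group, with C6 and C2 as its ring neighbours.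

A bond's progress is the share made of its change in Wiberg bond order from end to end of the path; the energies, electronic, in the gas phase, at B3LYP-D3(BJ)/def2-SVP, count from the complex of the two partners. The step has a barrier of 11.7 kcal/mol and a reaction energy of -18.3 kcal/mol. The saddle point has C6-C9 at 2.17 Å (bond order 0.39) and O3-C2 at 1.97 Å (bond order 0.45). 42%: so far, on the mean, the two forming bonds have come at the saddle point; over 415 steps of the class, computed alike, the median is 39%, and the middle eight tenths run from 30% to 42%: this step lies at the upper edge of that span, within a point of its end. Of these steps the half with a reaction energy of -20.9 kcal/mol or under has its saddle points at a median of 37%, the other half at 41%: in this class the bonds have come less far at the saddle points of the more downhill steps; this step is of the less downhill half. Three classes computed alike, in the order of their median reaction energies, each with that median and with the median of how far the bonds have come at its saddle points: 233 steps of the kind a 1,3-dipolar cycloaddition of a diazo compound to an alkyne: -44.0 kcal/mol, 27%; this step's own class, 415 steps: -20.9 kcal/mol, 39%; 46 steps of the kind a 1,3-shift of a silyl group from nitrogen to oxygen: +9.2 kcal/mol, 51%. Within 9 points of the median of this step's class: there lie eight of ten or more of its steps, and so much a next step of the class has to allow for; less far the more downhill that next step is.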